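`FC(F)(F)C(F)(F)[CH:8]=[CH2:1].N#Cc1cccc([C:10](=[O:5])[O:7][OH:3])c1>>FC(F)(F)C(F)(F)[C@H:8]1[CH2:1][O:3]1.N#Cc1cccc([C:10]([OH:5])=[O:7])c1`

`CO[CH:8]=[CH2:1].N#Cc1cccc([C:10](=[O:5])[O:7][OH:3])c1>>CO[C@H:8]1[CH2:1][O:3]1.N#Cc1cccc([C:10]([OH:5])=[O:7])c1`

Read from left to right, both reactions drawn here are of one class: each is an epoxidation of an alkene by a peracid (the Prilezhaev reaction).

Unchanged across the pair: the oxidant, a benzene ring with a cyano group and, meta to it, the peracid group, in which C10 carries O5 as its carbonyl oxygen and is singly bonded to O7, with O7 joined to O3 and O3 to H3. Also common to both: the alkene, with C1 as a methylene end, double-bonded to C8, which carries one hydrogen and the group that varies.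

The bond changes read alike in the pentafluoroethyl member and the methoxy member. O3 goes over to the alkene: C1-O3 forms, C8-O3 forms, and O3-O7 breaks. H3 leaves O3 for O5, so O3-H3 breaks and H3-O5 forms. C1-C8 drops to a single bond. On the acid side, C10-O5 drops to a single bond and O7-C10 rises to a double bond. The ring and its cyano group stay as they are.

Now the one change. In the pentafluoroethyl member, C8 carries a pentafluoroethyl group, bound through its carbon with two fluorines, with a trifluoromethyl end beyond that. In the methoxy member, C8 carries a methoxy group, bound through its oxygen. Either way the group sits directly on C8, an atom that gains a bond to O3, and next to C1, the other atom that gains one.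

Products: from each alkene an epoxide, a three-membered ring with the member's group on one ring carbon, and from the oxidant the carboxylic acid, cyano group still in place.

All barriers here come from one level, B3LYP-D3(BJ)/def2-SVP, in the gas phase; one set of geometries, from B3LYP-D3(BJ)/def2-SVP, serves both kinds of energy, and the harmonic frequencies come from there too; no lower barrier is named where the two lie within 1.0 kcal/mol; either member's barrier starts from the separated molecules; zero-point-corrected means that the zero-point energy of the harmonic vibrations is added to the electronic energy.

In electronic energy one finds a barrier of 15.7 kcal/mol for the pentafluoroethyl member and of 7.3 kcal/mol for the methoxy member; between the two lies a gap of 8.4 kcal/mol, the methoxy member being the lower.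

In the zero-point-corrected energy the barrier is 15.2 kcal/mol for the pentafluoroethyl member and 7.4 kcal/mol for the methoxy member: the methoxy member has the lower one, by 7.8 kcal/mol.

From electronic energy to the zero-point-corrected energy the pentafluoroethyl member's barrier moves by -0.5 kcal/mol and the methoxy member's by +0.1 kcal/mol; the gap between the two, counted as the methoxy member's barrier less the pentafluoroethyl member's, changes from -8.4 kcal/mol to -7.8 kcal/mol, by 0.6 kcal/mol.

Among 551 counted pairs that 404 reactions of the class form, the median size of a barrier's move is 0.2 kcal/mol, that of a gap's move 0.1 kcal/mol; 0.3 kcal/mol or less holds for eight of ten gaps; 390 of the pairs have a gap that is called in electronic energy: in the zero-point-corrected energy the order is kept in 380 of these, turned round in none and too close to call in 10; this pair is one of those counted.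

If a further pair of this class is in question, the gap in the zero-point-corrected energy is estimated as the gap in electronic energy, plus or minus 0.3 kcal/mol in eight cases of ten; a barrier by itself moves by 0.2 kcal/mol in the median, at least twice as far as a gap (0.1 kcal/mol); the 0.3 kcal/mol comes from the spread of the gaps' moves and holds nothing of the error of the harmonic treatment.

The gap of this pair moves by 0.6 kcal/mol, which lies beyond the 0.3 kcal/mol of eight in ten; the order of the two holds, with the methoxy member the lower in electronic energy as in the zero-point-corrected energy.

How often such an estimate holds was counted on some computed cases of the class; for further cases it may hold less often.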